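In this case the forecaster could see the reaction as drawn, `CC(C)[C@@]1(C)C[C@H:7]2[N:1]=[N:9][C@@H:6]1[CH:4]=[N:5]2>>CC(C)[C@@]1(C)C[CH:7]=[N:5][CH:4]=[CH:6]1.[N:9]#[N:1]`, and the list of bonds that change; it could see no number of the calculation. The reactant, `CC(C)[C@@]1(C)C[C@@H:7]2[N:5]=[CH:4][C@H:6]1[N:9]=[N:1]2`, is a bicyclic compound: a six-membered ring with one ring nitrogen, spanned by a bridge of two nitrogens. That bridge is N1 and N9, joined by a double bond, and it is bonded to C6 and C7. C6 is bonded to C4 and to the quaternary carbon bearing the methyl and isopropyl groups. C7 is bonded to N5 and to the methylene that links it to the same quaternary carbon. C4 and N5 are joined by a double bond. Across the step C6-N9 and N1-C7 break, N9-N1 rises to a triple bond, and the two nitrogens leave as dinitrogen. In the ring that remains, C6-C4 and C7-N5 rise to double bonds and N5-C4 drops to a single bond. What the drawing leaves open is how far these bonds have moved at the saddle point, and how high that point lies.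

The forecaster reasoned that whatever developed at C6 would spread over the neighbouring C4-N5 double bond. It also expected some push on C6 from the adjacent quaternary carbon. At C7 the forecaster expected weaker help, mistakenly taking it to come from the lone pair of N5 alone, though whatever develops at C7 can conjugate with the C4-N5 double bond too. It therefore expected C6-N9 to be the longer of the two bonds at the transition state. On the height of the barrier, the forecaster reasoned that the conjugated product would lower it, while the need to stretch two carbon-nitrogen bonds would raise it. The forecaster concluded that the transition state should be central in character.

The energies come next: barriers are counted from the reactant at its lowest located minimum; unless something else is named they are given in free energy (harmonic, 1 atm), in the gas phase, at PBE0-D3(BJ)/def2-SVP//B3LYP-D3(BJ)/def2-SVP. For the step as a whole, the calculation assigns a reaction energy in free energy (harmonic, 1 atm) between the separate, relaxed molecules of the two sides at PBE0-D3(BJ)/def2-SVP//B3LYP-D3(BJ)/def2-SVP in the gas phase that comes to -38.4 kcal/mol. For the climb to the saddle point, on the geometries optimised at B3LYP-D3(BJ)/def2-SVP, the saddle point's and those of the minima on both sides, the barrier in free energy (harmonic, 1 atm) above the reactant at its lowest located minimum in the gas phase comes to 6.3 kcal/mol at B3LYP-D3(BJ)/def2-SVP, 6.0 kcal/mol at B3LYP-D3(BJ)/6-31G(d), 4.8 kcal/mol at B3LYP-D3(BJ)/def2-TZVP, 10.0 kcal/mol at ωB97X-D/def2-TZVP and 10.2 kcal/mol at PBE0-D3(BJ)/def2-SVP. The blind forecast of 24.0 kcal/mol for the barrier in free energy (harmonic, 1 atm) above the reactant at its lowest located minimum at PBE0-D3(BJ)/def2-SVP//B3LYP-D3(BJ)/def2-SVP in the gas phase lies 13.8 kcal/mol over the calculated value.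

The surrounding medium enters next. Going from the gas phase to the SMD (solvation model based on density) continuum model of toluene at B3LYP-D3(BJ)/def2-SVP, in electronic energy, raises the barrier, counted from the reactant at its lowest located minimum, by 1.2 kcal/mol. In a further comparison, going from the gas phase to the SMD (solvation model based on density) continuum model of acetonitrile at B3LYP-D3(BJ)/def2-SVP, in electronic energy, raises the barrier, counted from the reactant at its lowest located minimum, by 2.3 kcal/mol.

The geometry of the saddle point is the next question. The optimised structures have C6-N9 measuring 1.50 Å at the reactant end of the path and C6-N9 measuring 1.86 Å at the transition state. The forecast of 2.15 Å for C6-N9 is 0.29 Å longer than the calculated value. On the other side of the bridge, the path opens with N1-C7 measuring 1.51 Å at the reactant end of the path and arrives at N1-C7 measuring 1.82 Å at the transition state. The forecast of 2.05 Å for N1-C7 is 0.23 Å longer than the calculated value.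

Charges are IAO charges and bond orders are Wiberg bond orders in the IAO basis, at B3LYP-D3(BJ)/def2-SVP, and these serve for the next question, how far each change has come. The saddle point carries a C6-N9 bond order of 0.56 at the transition state and an N1-C7 bond order of 0.56. Among the bonds of the ring, the calculation finds a C6-C4 bond order of 1.26, a C7-N5 bond order of 1.29 and an N5-C4 bond order of 1.56. Between the two departing nitrogens stands an N9-N1 bond order of 2.35. C6-N9 stands at 41% of its change in bond order, and N1-C7 stands at 40% of its change in bond order. The two breaking bonds have made 40% of their change in bond order on average. The path has a single stage, and along the path C6-N9 and N1-C7 change together. The blind forecast that the transition state would be central holds: the saddle point is central. For steps of this kind the more reliable ωB97M-V/def2-TZVP puts the reaction energy about 11 kcal/mol lower than PBE0-D3(BJ)/def2-SVP does, which would make it about -49 kcal/mol in free energy for this step.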